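`Cl[C:6]1=[CH:8][C:1](=[O:7])[C:9](=[O:2])[O:3]1`

Read off the drawn structures, the reacting atoms all belong to one five-membered ring of four carbons and one oxygen: chlorine and the ring oxygen O3 sit on C6, a hydrogen sits on C8, and two adjacent carbonyl groups stand at C1 and C9. The step is drawn as `Cl[C:6]1=[CH:8][C:1](=[O:7])[C:9](=[O:2])[O:3]1>>Cl[C:6]([CH:8]=[C:1]=[O:7])=[O:3].[C-:9]#[O+:2]`.

As drawn, from left to right, this step is a loss of carbon monoxide from a furan-2,3-dione to an alpha-oxoketene.

The reactant `[O:7]=[C:1]1[CH:8]=[C:6](Cl)[O:3][C:9]1=[O:2]` has a carbon-carbon double bond between C6 and C8 inside the ring, and C8 links C6 to C1. C1 bears the carbonyl oxygen O7, and C9 bears the carbonyl oxygen O2. C9 stands between C1 and the ring oxygen O3, and it carries no further group. Beyond their carbonyl oxygens, C1 and C9 have ring bonds alone; the chlorine and the hydrogen stand on the opposite side of the ring, at C6 and C8.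

Two bonds break, and C9 is an atom of both: O3-C9 breaks, and C9-C1 breaks. No bond forms between atoms that stand apart in the reactant. C9 and O2 make up the small product `[C-:9]#[O+:2]`, in which C9-O2 rises to a triple bond. Within the remaining atoms, O3-C6 rises to a double bond, C1-C8 rises to a double bond, and C8-C6 drops to a single bond.

What is new in `[O:7]=[C:1]=[CH:8][C:6](=[O:3])Cl` is an open chain: C6 now bears chlorine and the carbonyl oxygen O3, and C1 stands doubly bonded to both C8 and O7.

B3LYP-D3(BJ)/def2-SVP for energies, geometries and harmonic frequencies alike, an ideal gas at 298.15 K and 1 atm; in this class one molecule passes through the saddle point, and barriers count from the reactant at its lowest located minimum.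

From electronic to Gibbs free energy a barrier adds three changes: zero-point energy, thermal enthalpy, and entropy times minus the temperature.

17.6 kcal/mol in electronic energy, 14.0 kcal/mol in free energy: a correction of -3.6 kcal/mol.

One molecule keeps its translation and nearly all its rotation: the entropy term alone comes to -1.8 kcal/mol.

Four in five of 313 counted reactions of the class show a correction from -4.5 kcal/mol to -3.2 kcal/mol, median -4.0 kcal/mol; here it lies inside that range.

A margin of 0.8 kcal/mol around the electronic barrier less 4.0 kcal/mol took in at least four in five of these reactions: keep it for a further reaction.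

What the median correction gives here, 13.6 kcal/mol, misses the computed 14.0 kcal/mol by 0.4 kcal/mol: inside the margin.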